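The forecaster saw the drawn structures, the bonds that change, the level and the medium, and nothing more. What it could not see was any energy, any length or any bond order from the calculation.

The step as drawn is `O=[c:2]1[o:5][c:4](-c2ccc(Br)cc2)[n:1][s:9]1>>O=[C:2]=[O:5].Brc1ccc([C:4]#[N+:1][S-:9])cc1`. As drawn, from left to right, this step is a loss of carbon dioxide from a 1,3,4-oxathiazol-2-one to a nitrile sulfide.

The starting material is a five-membered ring. Going round it, one meets C2, O5, C4, N1 and S9. C2 carries the carbonyl oxygen, and C4 carries the para-bromophenyl group. The bonds C4-O5 and S9-C2 break. C2 leaves with O5 and the carbonyl oxygen as carbon dioxide, while C4, N1 and S9 remain joined in a chain on the aryl side. C4-N1 is a ring bond on the left and a triple bond on the right. C2-O5 is a ring bond on the left and one of the two double bonds of carbon dioxide on the right. The drawn product carries a formal positive charge on N1 and a formal negative charge on S9.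

What should the transition state look like? The forecaster reasoned that carbon dioxide was a very stable fragment and that the nitrile sulfide was a high-energy species. It concluded that the transition state would be central. It expected both ring bonds to be substantially stretched and the new triple bond to be only partly formed.

How should the two breaking bonds differ? The forecaster argued that the carbon-sulfur bond was longer and weaker to begin with. It thought that sulfur would tolerate the developing negative charge well. It expected S9-C2 to be stretched further in absolute terms than C4-O5. It pictured C4-O5 as a shorter, stronger bond that would lengthen from an ester-like distance.

How high should the barrier be? The forecaster inferred a barrier from the heating that it assumed this kind of ring would need. It expected the para-bromophenyl group to stabilise the developing dipole somewhat and to lower the barrier a little.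

The calculation can now take these questions one at a time, beginning with the carbon-oxygen bond. The path begins with C4-O5 measuring 1.37 Å at the reactant end of the path and reaches C4-O5 measuring 2.05 Å at the transition state. The forecast of 1.95 Å for C4-O5 was 0.10 Å too short, which counts as a hit.

Next comes the carbon-sulfur bond. The optimised structures have S9-C2 measuring 1.79 Å at the reactant end of the path and S9-C2 measuring 2.21 Å at the transition state. The forecast of 2.35 Å for S9-C2 was 0.14 Å too long, which counts as a hit. The guess that S9-C2 would be stretched further does not hold, however: it is still the longer bond, but it has lengthened less than C4-O5.

How far have the bonds come at that point? The bond orders are of Wiberg's kind, in the IAO basis and the charges are IAO charges, at B3LYP-D3(BJ)/def2-SVP. The bond order of S9-C2 at the transition state, 0.51, is larger than that of C4-O5, 0.27. The neighbouring ring bonds show a C4-N1 bond order of 2.22 at the transition state and a C2-O5 bond order of 1.55. C4-O5 has made 74% of its change in bond order, and S9-C2 has made 51% of its change in bond order. On average the two breaking bonds stand at 62% of their change in bond order. The blind forecast that the transition state would be central does not hold: this is a late transition state.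

What is the sequence along the path? Along the path the bonds change in one stage, and along the path C4-O5 changes before S9-C2. The saddle point has a synchronicity of 0.81 at the transition state.

What remains is the energy of the step and the height of the pass. The level is ωB97M-V/def2-TZVP//B3LYP-D3(BJ)/def2-SVP in the gas phase and the energies are given in free energy (harmonic, 1 atm), unless something else is named; a barrier is counted from the minimum at the reactant end of the path. Between the two ends, the calculation places a reaction energy in free energy (harmonic, 1 atm) between the minima at the two ends of the path at ωB97M-V/def2-TZVP//B3LYP-D3(BJ)/def2-SVP in the gas phase that comes to 11.9 kcal/mol. The climb comes out as a barrier of 38.7 kcal/mol in free energy (harmonic, 1 atm) above the minimum at the reactant end of the path at ωB97M-V/def2-TZVP//B3LYP-D3(BJ)/def2-SVP in the gas phase. The blind forecast of 32.0 kcal/mol for the barrier in free energy (harmonic, 1 atm) above the minimum at the reactant end of the path at ωB97M-V/def2-TZVP//B3LYP-D3(BJ)/def2-SVP in the gas phase was 6.7 kcal/mol too low.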